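`c1ccc([C@H:1]([CH:6]=[CH2:5])[O:9][C:3]#[N:8])cc1>>c1ccc(/[CH:1]=[CH:6]\[CH2:5][N:8]=[C:3]=[O:9])cc1` Which has come furthest at the transition state: the bond that breaks between the benzylic carbon and the cyanate oxygen, or the bond that forms between the cyanate nitrogen and the terminal vinyl carbon?

As drawn, the reactant `c1ccc([C@H:1]([CH:6]=[CH2:5])[O:9][C:3]#[N:8])cc1` is a cyanate ester whose oxygen sits on a carbon that also bears a phenyl ring and a vinyl group. The product `c1ccc(/[CH:1]=[CH:6]\[CH2:5][N:8]=[C:3]=[O:9])cc1` is an isocyanate whose nitrogen sits on a methylene group next to a styrene-type double bond. N8-C5 forms and O9-C1 breaks, and the reacting atoms form a ring of six at the transition state.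

In the order reactant end of the path, transition state, product end, the bonds that change have these Wiberg orders (IAO basis, at B3LYP-D3(BJ)/def2-SVP): N8-C5 0.00, 0.13, 0.98; O9-C1 0.83, 0.33, 0.00; C3-O9 1.18, 1.48, 1.87; C1-C6 1.02, 1.29, 1.86; N8-C3 2.75, 2.43, 2.00; C6-C5 1.95, 1.67, 1.02. For the benzylic carbon-oxygen bond and the new bond from nitrogen to the vinyl terminus, the computed orders show that at the transition state O9-C1, which breaks, has gone through 61% of its change in bond order, the most among the bonds that form or break, and N8-C5, which forms, through 13%, the least. Over the bonds that form or break (N8-C5 and O9-C1), and not over those that only change their order, the synchronicity at the transition state comes to 0.35; at 1 all of them would have gone through the same share of their change in bond order.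

In e, and once more in the order reactant end of the path, transition state, product end, the labelled atoms bear these IAO charges, at B3LYP-D3(BJ)/def2-SVP: N8 -0.31, -0.40, -0.31; C3 0.29, 0.35, 0.49; O9 -0.30, -0.41, -0.37; C1 0.09, 0.04, -0.14; C6 -0.16, -0.17, -0.15; C5 -0.24, -0.17, -0.12. O9 is the oxygen of the cyanate group, placed between the benzylic carbon C1 and the cyano carbon C3, and the largest shift toward negative charge among the labelled atoms on the way to the transition state is O9's: 0.11 e. Reactant end of the path, transition state, product end: in that order, the sum of the Wiberg orders of the changing bonds that end at one atom: O9 (O9-C1 and C3-O9): 2.01, 1.81, 1.87, the transition state's neither the lowest nor the highest of the three by as much as 0.10.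

For this passage of the cyanate group from the benzylic carbon to the vinyl terminus the calculation gives an 18.1 kcal/mol barrier in electronic energy above the reactant at its lowest located minimum at ωB97M-V/def2-TZVP//B3LYP-D3(BJ)/def2-SVP in the gas phase.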